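`C#[C:5][CH2:2][NH:4][C:7](N)=O`

Where is the ring in which the bonds change? It runs through C5, C2, N4 and C7, the four reacting atoms at the saddle point of `C#[C:5][CH2:2][NH:4][C:7](N)=O>>[NH:4]=[CH2:2].C#[C:5][C:7](N)=O`. In this step, as in every member of its class, a carbon-carbon bond forms, a carbon-carbon bond breaks, a carbon-nitrogen bond breaks and a carbon-nitrogen single bond becomes a double bond; the members are steps that start from one molecule, all from two public data sets and recomputed here. In the steps of one class the same bonds change and the same ones share an atom; the members have at most 10 non-hydrogen atoms.

What is the starting molecule? It is a urea with a propargyl group on one of its nitrogens. That nitrogen is N4, which bears one hydrogen and links the methylene carbon C2 to the carbonyl carbon C7. Besides N4, C7 bears the carbonyl oxygen and an unlabelled amino group. C2 bears two hydrogens and links N4 to C5, the inner carbon of the terminal alkyne. C5 is triply bonded to the end carbon, which bears one hydrogen.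

Which bonds change, and between which atoms? C2-C5 breaks and N4-C7 breaks. C7-C5 forms in the same step, and C2-N4 rises to a double bond.

What is new in the products? One molecule gives two. The new double bond C2-N4 makes methanimine, where C2 now bears only its two hydrogens and N4 only its one. The new bond C7-C5 makes propiolamide, where the carbonyl carbon C7 bears the alkyne carbon C5 in the place of N4.

In this class one molecule passes through the saddle point; its barriers here are measured from the minimum at the reactant end of the path, at B3LYP-D3(BJ)/def2-SVP, on that level's own geometries and harmonic frequencies, the gas ideal at 1 atm, 298.15 K. The Gibbs free energy of activation is the electronic barrier plus the changes in zero-point energy and thermal enthalpy, plus the entropy term, which is minus the temperature times the change in entropy. This step's barrier is 92.1 kcal/mol in electronic energy and 89.2 kcal/mol in free energy: a correction of -2.9 kcal/mol. A lone molecule gives up neither its translation nor much of its rotation on the way up, so the entropy term stays small: -0.3 kcal/mol. -3.0 kcal/mol is the median correction over 151 of the class's steps, and -4.1 kcal/mol to -1.5 kcal/mol holds four in five of them; the step told here lies inside that range. On a further step of the class take 3.0 kcal/mol off the electronic barrier and keep a margin of 1.5 kcal/mol: that held in at least four of five counted steps. Checked on this step itself: 89.1 kcal/mol from the rule, 89.2 kcal/mol from the calculation, a distance of 0.1 kcal/mol, inside the margin.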